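`C[CH:6]=[N+:4]=[N-:7].C[C:2](C)=[CH2:3]>>C[C@@H:6]1[N:4]=[N:7][CH2:3][C:2]1(C)C`

`COC(=O)[CH:6]=[N+:4]=[N-:7].C[C:2](C)=[CH2:3]>>COC(=O)[C@@H:6]1[N:4]=[N:7][CH2:3][C:2]1(C)C`

The two reactions drawn here belong to one class: read from left to right, each is a 1,3-dipolar cycloaddition of a diazo compound to an alkene.

The methyl member and the methoxycarbonyl member share one alkene partner, `[CH2:3]=[C:2](C)C`, a four-carbon alkene in which C2 carries two methyl groups and C3 is a methylene end. The diazo part of each member is a chain of C6, N4 and N7: C6 carries one hydrogen, N4 is the central nitrogen with the formal positive charge, and N7 is the terminal nitrogen with the formal negative charge. Two bonds form in each reaction: C6-C2 forms between the diazo carbon and the alkene carbon that bears the methyl groups, and N7-C3 forms between the terminal nitrogen and the methylene end. No bond is drawn as breaking. C6-N4 drops to a single bond, and C2-C3 drops to a single bond. The one group that is changed is the substituent on C6: a methyl group in `C[CH:6]=[N+:4]=[N-:7]` of the methyl member, and an ester group joined through its carbonyl carbon in `COC(=O)[CH:6]=[N+:4]=[N-:7]` of the methoxycarbonyl member. It sits directly on C6, an atom at which a new bond forms. Each product is a neutral five-membered ring of C6, N4, N7, C3 and C2, with a double bond between N4 and N7, two methyl groups on C2 and the varied group on C6.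

For either member a barrier is the height above the separated molecules; the geometries come from B3LYP-D3(BJ)/def2-SVP for both levels; at 1.0 kcal/mol or less a gap counts as too close to call; the kind of energy and the medium stay the same throughout: electronic energy, in the gas phase.

The barriers at M06-2X/def2-TZVP are 19.9 kcal/mol for the methyl member and 23.7 kcal/mol for the methoxycarbonyl member, a gap of 3.8 kcal/mol with the methyl member as the lower.

For the methyl member the barrier at ωB97M-V/def2-TZVP is 18.6 kcal/mol, for the methoxycarbonyl member it is 22.1 kcal/mol: the two lie 3.5 kcal/mol apart, and the methyl member has the lower barrier.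

The barriers move by -1.3 kcal/mol for the methyl member and by -1.6 kcal/mol for the methoxycarbonyl member between M06-2X/def2-TZVP and ωB97M-V/def2-TZVP: the gap (the methoxycarbonyl member's barrier less the methyl member's) goes from +3.8 kcal/mol to +3.5 kcal/mol and so moves by 0.3 kcal/mol.

Over 131 counted pairs, made of 148 reactions of this class, barriers move by 1.2 kcal/mol in the median, gaps by 0.3 kcal/mol, each taken without its sign; in eight of ten pairs the gap moves by 0.6 kcal/mol at most; of the 109 pairs whose gap is called at M06-2X/def2-TZVP, the order at ωB97M-V/def2-TZVP is the same in 108, the reverse in none and too close to call in 1; this pair is among those counted.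

With a further pair of the class in view, the estimate of the gap at ωB97M-V/def2-TZVP is the gap at M06-2X/def2-TZVP, to within 0.6 kcal/mol in eight cases of ten; the barriers themselves move at least twice as far: 1.2 kcal/mol in the median against 0.3 kcal/mol; none of these numbers says how accurate either level is.

Worked on this pair: a move of 0.3 kcal/mol, within the allowance of 0.6 kcal/mol; the order of the two holds, with the methyl member the lower at M06-2X/def2-TZVP as at ωB97M-V/def2-TZVP.

How often such an estimate holds was counted on some computed cases of the class; for further cases it may hold less often.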